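The question is how high the barrier of this step stands, and which numbers can be quoted for its one saddle point. The step as drawn is `COC(=O)c1ccc(/[CH:4]=[CH:5]/[CH2:8][S:1][C:2]#[N:3])cc1>>COC(=O)c1ccc([C@H:4]([CH:5]=[CH2:8])[N:3]=[C:2]=[S:1])cc1`. On the left, C4 bears the aryl ring with its para ester group and a double bond to C5. C5 is joined to the methylene end C8, and C8 carries S1, which holds the cyano group of C2 and N3. On the right, N3 is bonded to C4, and the double bond lies between C5 and C8. The N3-C4 bond forms and the S1-C8 bond breaks. C8-C5 rises to a double bond, C5-C4 drops to a single bond, C2-S1 rises to a double bond, and N3-C2 drops to a double bond. At the transition state the reacting atoms form a ring of six atoms.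

The step drawn here, read from left to right, is a [3,3]-sigmatropic rearrangement of an allylic cyanate or thiocyanate to an isocyanate or isothiocyanate.

The forecaster reasoned that the cost of the climb should lie in loosening the carbon-sulfur bond and in bending the linear thiocyanate. One would expect the barrier to be raised by the lost conjugation between the alkene and the aryl ring. The forecaster judged that the ring on C4 should give some help at the saddle point. It expected the para ester group to dampen that help. The forecaster reasoned that exchanging the carbon-sulfur bond for a stronger carbon-nitrogen bond should drive the reaction forward. It expected the lost conjugation to trim that driving force.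

What follows is electronic energy at ωB97M-V/def2-TZVP on geometries from B3LYP-D3(BJ)/def2-SVP in the gas phase wherever nothing else is named, with each barrier counted from the reactant at its lowest located minimum. The calculation finds a barrier in electronic energy above the reactant at its lowest located minimum at ωB97M-V/def2-TZVP//B3LYP-D3(BJ)/def2-SVP in the gas phase that comes to 26.8 kcal/mol. The blind forecast of 28.0 kcal/mol for the barrier in electronic energy above the reactant at its lowest located minimum at ωB97M-V/def2-TZVP//B3LYP-D3(BJ)/def2-SVP in the gas phase lies 1.2 kcal/mol over the calculated value and counts as a hit.

This electronic figure is the starting point for the other kinds of energy. Zero-point energy brings a barrier in electronic energy with zero-point energy above the reactant at its lowest located minimum at ωB97M-V/def2-TZVP//B3LYP-D3(BJ)/def2-SVP in the gas phase that comes to 26.2 kcal/mol. The enthalpy comes next, with a barrier in enthalpy above the reactant at its lowest located minimum at ωB97M-V/def2-TZVP//B3LYP-D3(BJ)/def2-SVP in the gas phase that comes to 25.8 kcal/mol. What enters the rate constant of this step is the cost of reaching the transition state with all thermal terms counted in. Here the saddle point stands at a barrier in free energy (harmonic, 1 atm) above the reactant at its lowest located minimum at ωB97M-V/def2-TZVP//B3LYP-D3(BJ)/def2-SVP in the gas phase that comes to 27.4 kcal/mol. The treatment of the low modes is the next choice, and it brings a barrier in free energy (low modes after Grimme, 1 atm) above the reactant at its lowest located minimum at ωB97M-V/def2-TZVP//B3LYP-D3(BJ)/def2-SVP in the gas phase that comes to 26.9 kcal/mol. The standard state comes last, with a barrier in free energy (harmonic, 1 M) above the reactant at its lowest located minimum at ωB97M-V/def2-TZVP//B3LYP-D3(BJ)/def2-SVP in the gas phase that comes to 27.4 kcal/mol and a barrier in free energy (low modes after Grimme, 1 M) above the reactant at its lowest located minimum at ωB97M-V/def2-TZVP//B3LYP-D3(BJ)/def2-SVP in the gas phase that comes to 26.9 kcal/mol. Going from electronic energy to free energy (low modes after Grimme, 1 M) at B3LYP-D3(BJ)/def2-SVP in the gas phase moves the barrier, counted from the reactant at its lowest located minimum, by 0.1 kcal/mol, which counts as about the same.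

The step leads to the isothiocyanate. The path closes with a reaction energy of -0.2 kcal/mol in electronic energy between the minima at the two ends of the path at ωB97M-V/def2-TZVP//B3LYP-D3(BJ)/def2-SVP in the gas phase. Its two ends also show a reaction energy of -5.8 kcal/mol in electronic energy between the minima at the two ends of the path at B3LYP-D3(BJ)/def2-SVP in the gas phase. The two sides show a reaction energy of -0.7 kcal/mol in electronic energy between the separate, relaxed molecules of the two sides at ωB97M-V/def2-TZVP//B3LYP-D3(BJ)/def2-SVP in the gas phase. The blind forecast of -8.0 kcal/mol for the reaction energy in electronic energy between the separate, relaxed molecules of the two sides at ωB97M-V/def2-TZVP//B3LYP-D3(BJ)/def2-SVP in the gas phase lies 7.3 kcal/mol under the calculated value.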